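`C/[C:3]([N:7]=[O:6])=[C:5](/C)O`

I start with the ring. At the saddle point the reacting atoms C3, C5, O6 and N7 form a ring of four atoms. I take the starting structure, `C/[C:3]([N:7]=[O:6])=[C:5](/C)O`. C3 carries a methyl group and the nitroso nitrogen N7. N7 is doubly bonded to O6. C3 is doubly bonded to C5. C5 carries a methyl group and a hydroxyl group. That is the whole chain: O6, N7, C3, C5.

Now the product, `C[C:3]1=[N:7][O:6][C:5]1(C)O`. O6 is bonded to C5 there. C5-O6 forms, and it is the one new bond. I go round the other three. C5-C3 drops to a single bond. C3-N7 rises to a double bond. N7-O6 drops to a single bond. Nothing breaks outright. The hydroxyl group stays on C5, and both methyl groups stay where they were. I commit to that picture and move on.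

The saddle point and the minima on both sides were optimised at B3LYP-D3(BJ)/def2-SVP. Every other level is a single point on those geometries.

Now my questions. How high is the barrier at the geometry's own level? What does each of the other levels give for it? By how much does each one differ from the geometry's own level?

One convention before any energy: unless something else is named, an energy here is an electronic energy at B3LYP-D3(BJ)/def2-SVP in the gas phase, and a barrier is counted from the minimum at the reactant end of the path.

I begin with the barriers, one level after another. With the saddle point and the minima on both sides kept as optimised at B3LYP-D3(BJ)/def2-SVP, the barrier in electronic energy above the minimum at the reactant end of the path in the gas phase comes to 23.6 kcal/mol at B3LYP-D3(BJ)/def2-SVP, 23.6 kcal/mol at B3LYP/def2-SVP, 25.8 kcal/mol at M06-2X/def2-TZVP and 22.8 kcal/mol at ωB97M-V/def2-TZVP.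

Next the reaction energies, in the same order of levels. At the geometry's own level the closure has a reaction energy in electronic energy between the minima at the two ends of the path at B3LYP-D3(BJ)/def2-SVP in the gas phase that comes to -1.2 kcal/mol. With the plain variant I find a reaction energy in electronic energy between the minima at the two ends of the path at B3LYP/def2-SVP//B3LYP-D3(BJ)/def2-SVP in the gas phase that comes to -1.7 kcal/mol. The third level gives a reaction energy in electronic energy between the minima at the two ends of the path at M06-2X/def2-TZVP//B3LYP-D3(BJ)/def2-SVP in the gas phase that comes to -7.1 kcal/mol. The fourth level gives a reaction energy in electronic energy between the minima at the two ends of the path at ωB97M-V/def2-TZVP//B3LYP-D3(BJ)/def2-SVP in the gas phase that comes to -8.5 kcal/mol.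

Now the shifts of the barrier, same order again. Set against B3LYP-D3(BJ)/def2-SVP, B3LYP/def2-SVP//B3LYP-D3(BJ)/def2-SVP moves the barrier, counted from the minimum at the reactant end of the path, by 0.0 kcal/mol, which counts as about the same, both in electronic energy in the gas phase. I note it and go on. Set against B3LYP-D3(BJ)/def2-SVP, M06-2X/def2-TZVP//B3LYP-D3(BJ)/def2-SVP raises the barrier, counted from the minimum at the reactant end of the path, by 2.2 kcal/mol, both in electronic energy in the gas phase. One level is left. Set against B3LYP-D3(BJ)/def2-SVP, ωB97M-V/def2-TZVP//B3LYP-D3(BJ)/def2-SVP moves the barrier, counted from the minimum at the reactant end of the path, by 0.8 kcal/mol, which counts as about the same, both in electronic energy in the gas phase.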